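The structure is `[CH2:7]1[CH2:4][N:6]([C:1](OCC)=[O:5])[CH2:3][CH2:8][N:2]1c1c2ccc(nc2n(c(=O)c1C(=O)OCC)CC)C`. Its walk begins at the ethyl ester, which sits on a fused core of aromatic rings. That core also bears a ring carbonyl, an ethyl group on the ring nitrogen next to this carbonyl, and a methyl group on the outer ring. The energies and coordinates rest on OrbMol v2, which is a neural network potential. The core carbon beside the ester carbon is bonded to N2, and from N2 the saturated ring begins, with C7 and C8 as its neighbours. C4 and C3 carry the ring onward to N6, completing the sequence C8-C3-N6-C4-C7-N2. No bond forms or breaks: this is a piperazine ring leaving its chair. The ring holds the aromatic core on N2 and, opposite it, the carbonyl carbon C1 on N6, which bears O5 and an ethoxy group. The drawing fixes the connections and leaves the motion open. Which form does the ring reach on leaving the chair? Does N6 stay pyramidal along the way, or does it go planar at the top of the path? Does the carbamate group stay aligned with N6 there, or does it turn about N6-C1? And how large is the barrier? A chair lies at the start and a boat-like form at the end. The angle sum at N6 reads 360° at the transition state, against about 355° in the chair and about 360° in the boat-like form. At the transition state the twist about N6-C1 (zero when flat) comes to about 0°. The zero is the first minimum, with gas-phase electronic energy, unless noted. The motion passes over a saddle point 7.3 kcal/mol above the start in electronic energy and presents a barrier of 7.7 kcal/mol in free energy at 298 K, low modes after Grimme. The barrier rests on one initial conformer. The second minimum sits 4.6 kcal/mol above the first in electronic energy, and the free energy of the step at 298 K comes to 4.5 kcal/mol. The potential mimics ωB97M-V in def2-TZVPD. The boat-like form sits behind a return barrier of 2.7 kcal/mol in electronic energy. This is the first leg of a ring inversion; the way on to the other chair was not computed.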